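The groups on and next to the reacting atoms can be read from the reaction as drawn, `CC(=O)c1cccc[c:2]1[O:5]/[C:9](C)=[N:3]/C>>CC(=O)c1cccc[c:2]1[N:3](C)[C:9](C)=[O:5]`.

As drawn, from left to right, this step is a Chapman rearrangement.

On the left stands an aryl imidate, `C/[N:3]=[C:9](\C)[O:5][c:2]1ccccc1C(C)=O`. Its benzene ring carries O5 on the ring carbon C2, and the ring carbon next to C2 carries an acetyl group. O5 links C2 to C9, which bears a methyl group and a double bond to N3. N3 bears a methyl group of its own and has no bond to the ring. The four atoms C2, O5, C9 and N3 thus form one open chain, with C2 and N3 at its two ends. On the right stands an amide, `CC(=O)c1cccc[c:2]1[N:3](C)[C:9](C)=[O:5]`, which is also an aryl ketone through the acetyl group on the ring. In this molecule N3 is bonded to three carbons: C2, C9 and its methyl carbon. O5 is bonded to C9 alone. The C2-N3 bond is new on the product side, and it joins the two ends of the chain. The C2-O5 bond is gone. O5-C9 rises to a double bond, and C9-N3 drops to a single bond.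

All energies are electronic energies in the gas phase; the geometries come from B3LYP-D3(BJ)/def2-SVP and stay the same at both levels; each reaction energy is taken between the reactant and the product, each at its lowest located minimum. From B3LYP-D3(BJ)/def2-SVP to B3LYP-D3(BJ)/def2-TZVP this step's reaction energy goes from -19.8 kcal/mol to -19.2 kcal/mol; the shift is +0.6 kcal/mol. In this class, with 151 steps counted, the median shift is +1.0 kcal/mol and eight of ten fall between +0.2 kcal/mol and +1.6 kcal/mol; this step, one of those counted, lies inside that span. For a further step of this class, its reaction energy at B3LYP-D3(BJ)/def2-SVP plus 1.0 kcal/mol stands for the one at B3LYP-D3(BJ)/def2-TZVP, allowing 0.8 kcal/mol, that span's farthest reach from its median; the margin is on the shift between the two levels alone, not on how accurate either level is. For this step the rule yields -19.8 kcal/mol plus 1.0 kcal/mol, that is -18.8 kcal/mol, against -19.2 kcal/mol at B3LYP-D3(BJ)/def2-TZVP, 0.4 kcal/mol away, inside the margin.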